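`COC[CH-:1][S@+:2](C)[CH:3](C)[CH3:9]`

On the board we need H9-C1 to form and both H9-C9 and C3-S2 to break, in the step `COC[CH-:1][S@+:2](C)[CH:3](C)[CH3:9]>>COC[CH2:1][S:2]C.C[CH:3]=[CH2:9]`. Let us read the left side slowly. C1 carries a formal negative charge and is bonded directly to S2, which carries a formal positive charge. C1 also holds a methoxymethyl group. S2 holds a methyl group and C3, and C3 holds two methyl groups. One of those two methyl carbons is C9, and H9 sits on it.

Now the right side. C1 holds the former H9 and is still bonded to S2, and the charges are gone: we have the neutral sulfide `COCCSC`. C3 and C9 leave together in the alkene `[CH2:9]=[CH:3]C`, where C9-C3 rises to a double bond.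

As drawn, from left to right, this step is an alpha',beta elimination of a free sulfonium ylide over five centres, the ylide carbon taking the beta hydrogen, giving an alkene and a sulfide.

What do we want to know about this one saddle point? How high is it? From which starting point do we count it? How does the number move when we change the level of theory on the same structures, and how does it move when we change the medium?

We need a convention at this point: what follows is electronic energy at ωB97M-V/def2-TZVP on geometries from B3LYP-D3(BJ)/def2-SVP in the gas phase, with each barrier counted from the reactant at its lowest located minimum, wherever nothing else is named. For this step the calculation gives a barrier of 22.4 kcal/mol above the reactant at its lowest located minimum, in electronic energy at ωB97M-V/def2-TZVP//B3LYP-D3(BJ)/def2-SVP in the gas phase.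

That count starts from the reactant at its lowest located minimum. The path also has a minimum of its own at the reactant end, and we can start the count there. Starting from that point, the same saddle point has a barrier of 21.6 kcal/mol above the minimum at the reactant end of the path, in electronic energy at ωB97M-V/def2-TZVP//B3LYP-D3(BJ)/def2-SVP in the gas phase.

Now we keep the structures on the board and change the level of theory. Level after level on the same structures (the saddle point and the minima on both sides, from B3LYP-D3(BJ)/def2-SVP), the barrier in electronic energy above the reactant at its lowest located minimum in the gas phase reads 13.4 kcal/mol at B3LYP-D3(BJ)/def2-SVP, 13.3 kcal/mol at B3LYP/6-31G(d), 18.9 kcal/mol at M06-2X/6-311+G(d,p), 21.7 kcal/mol at ωB97X-D/def2-TZVP and 22.4 kcal/mol at ωB97M-V/def2-TZVP.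

Next we take these values one at a time, each beside the level that produced the geometries. With B3LYP-D3(BJ)/def2-SVP as the reference, B3LYP/6-31G(d)//B3LYP-D3(BJ)/def2-SVP moves the barrier, counted from the reactant at its lowest located minimum, by no more than 0.1 kcal/mol, in electronic energy in the gas phase: the two values count as about the same. Moving along the line, with B3LYP-D3(BJ)/def2-SVP as the reference, M06-2X/6-311+G(d,p)//B3LYP-D3(BJ)/def2-SVP gives a barrier, counted from the reactant at its lowest located minimum, that is 5.5 kcal/mol higher, in electronic energy in the gas phase. Then, with B3LYP-D3(BJ)/def2-SVP as the reference, ωB97X-D/def2-TZVP//B3LYP-D3(BJ)/def2-SVP gives a barrier, counted from the reactant at its lowest located minimum, that is 8.3 kcal/mol higher, in electronic energy in the gas phase.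

Last come the continuum models, four of them, two for each of two solvents. For the first model, the barrier, counted from the reactant at its lowest located minimum, moves by 0.0 kcal/mol on the way from the gas phase into a conductor-like polarizable continuum model of acetonitrile, at B3LYP-D3(BJ)/def2-SVP, in electronic energy: the two values count as about the same. For the second, the barrier, counted from the reactant at its lowest located minimum, moves by 0.2 kcal/mol on the way from the gas phase into the SMD (solvation model based on density) continuum model of acetonitrile, at B3LYP-D3(BJ)/def2-SVP, in electronic energy: the two values count as about the same. With the third, the barrier, counted from the reactant at its lowest located minimum, moves by 0.0 kcal/mol on the way from the gas phase into a conductor-like polarizable continuum model of toluene, at B3LYP-D3(BJ)/def2-SVP, in electronic energy: the two values count as about the same. With the fourth, the barrier, counted from the reactant at its lowest located minimum, moves by 0.3 kcal/mol on the way from the gas phase into the SMD (solvation model based on density) continuum model of toluene, at B3LYP-D3(BJ)/def2-SVP, in electronic energy: the two values count as about the same.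

Where does the step lead us, once the sulfide and the alkene stand apart on the right of the board?

The path has a -30.4 kcal/mol reaction energy between the minima at the two ends of the path, in electronic energy at B3LYP-D3(BJ)/def2-SVP in the gas phase. We close on a -26.2 kcal/mol reaction energy between the minima at the two ends of the path, in electronic energy at ωB97M-V/def2-TZVP//B3LYP-D3(BJ)/def2-SVP in the gas phase.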